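What does this step involve, how high is its barrier, and what does its transition state look like: `CC(=O)c1cccc(/[N:5]=[CH:8]/[CH:3]=[C:7](/C)[CH3:2])c1>>CC(=O)c1cccc([NH:5]/[CH:8]=[CH:3]\[C:7](C)=[CH2:2])c1`?

The forecaster pictured a hydrogen carried along a conjugated chain through one closed array of N5, C8, C3, C7, C2 and H2. As drawn, from left to right, this step is a [1,5] sigmatropic shift of hydrogen from a methyl group, cis to the imine carbon and facing the lone pair of nitrogen, to the nitrogen of a 1-azadiene, giving a dienamine. Look at the drawing with me. H2 starts on the methyl carbon C2, and C2 is bonded to C7. N5 stands at the other end of the chain, bonded to the aryl ring and double bonded to C8. The H2-C2 bond breaks and the H2-N5 bond forms. C2-C7 rises to a double bond, C3-C8 rises to a double bond, and C7-C3 and C8-N5 each drop to a single bond.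

Now the reasoning from those structures. The forecaster reasoned from the all-carbon chain as its yardstick. That chain would have to fold into a near-planar pseudo-ring. Nitrogen at the end of the chain was thought to help. The forecaster argued that nitrogen should accept hydrogen better than carbon. It also reasoned that the lone pair of the product should conjugate with the diene and the aryl ring. The forecaster concluded that the barrier should lie somewhat below the all-carbon case. The migrating hydrogen should sit roughly midway between C2 and N5. The forecaster reasoned that the forming bond should be the shorter of the two distances, because bonds from nitrogen to hydrogen should be shorter. The forecaster concluded that the transition state should be central, with bond making and bond breaking each about midway.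

Let us now leave the structures and ask the calculation. One convention comes before any energy. The level is ωB97M-V/def2-TZVP//B3LYP-D3(BJ)/def2-SVP in the gas phase, the energies are given in enthalpy and a barrier is counted from the reactant at its lowest located minimum, unless something else is named. The height of the climb is the natural place to begin. Level after level on the same structures (the saddle point and the minima on both sides, from B3LYP-D3(BJ)/def2-SVP), the barrier in enthalpy above the reactant at its lowest located minimum in the gas phase reads 22.1 kcal/mol at B3LYP-D3(BJ)/def2-SVP, 27.5 kcal/mol at M06-2X/6-31G(d), 25.3 kcal/mol at M06-2X/def2-TZVP, 20.0 kcal/mol at PBE0-D3(BJ)/def2-SVP and 26.0 kcal/mol at ωB97M-V/def2-TZVP. The blind forecast of 31.0 kcal/mol for the barrier in enthalpy above the reactant at its lowest located minimum at ωB97M-V/def2-TZVP//B3LYP-D3(BJ)/def2-SVP in the gas phase lies 5.0 kcal/mol over the calculated value. For the whole step the calculation has a reaction energy that comes to 3.2 kcal/mol in enthalpy between the reactant and the product, each at its lowest located minimum at ωB97M-V/def2-TZVP//B3LYP-D3(BJ)/def2-SVP in the gas phase.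

Next comes the geometry at the top of the climb. The optimised structure has a single imaginary frequency of 1812i cm-1. Two motions share that mode. H2-N5 makes up 52% of the stretching of the two forming and breaking bonds in the imaginary mode, and H2-C2 makes up 48% of the stretching of the two forming and breaking bonds in the imaginary mode.

Take the bond that breaks. The path starts with H2-C2 measuring 1.10 Å at the reactant end of the path and arrives at H2-C2 measuring 1.40 Å at the transition state. The forecast of 1.40 Å for H2-C2 is exactly the calculated value and counts as a hit. Then look at the nitrogen side, where the same structure has H2-N5 measuring 1.32 Å. The forecast of 1.33 Å for H2-N5 is 0.01 Å longer than the calculated value and counts as a hit. The path ends with H2-N5 measuring 1.02 Å at the product end of the path.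

Lengths are one measure, and bond orders are another. The bond orders are of Wiberg's kind, in the IAO basis and the charges are IAO charges, at B3LYP-D3(BJ)/def2-SVP. The two bonds to the travelling hydrogen show an H2-N5 bond order of 0.44 at the transition state and an H2-C2 bond order of 0.44. Along the chain the structure carries a C2-C7 bond order of 1.34 and a C3-C8 bond order of 1.38. The remaining pair stands at a C7-C3 bond order of 1.42 and a C8-N5 bond order of 1.47.

The charges deserve a look, each atom beside its own starting value. The path begins with a charge of 0.16 e on H2 at the reactant end of the path and comes to a charge of 0.22 e on H2 at the transition state. For the carbon, the path begins with a charge of -0.39 e on C2 at the reactant end of the path and comes to a charge of -0.46 e on C2 at the transition state. For the nitrogen, it begins with a charge of -0.28 e on N5 at the reactant end of the path and comes to a charge of -0.25 e on N5 at the transition state.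

How far along are the two bonds? H2-N5 stands at 50% of its change in bond order, and H2-C2 stands at 53% of its change in bond order. On average the two forming and breaking bonds stand at 52% of their change in bond order. H2-C2 and H2-N5 are about equally far along at the transition state, and the structure has a synchronicity of 0.96 at the transition state. Along the path the bonds change in one stage. That leaves the overall look of the transition state. The blind forecast that the transition state would be central holds: this is a central transition state.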